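The forecaster thought first of a three-membered ring opening joined to a hydrogen shift. The structures show what that means. In the reactant `N#C[C@@H]1[C@@H]2[CH2:5][C@@H:2]2[O:6]1` a three-membered carbon ring is fused to a four-membered ring that holds O6, and C2 carries H2 and is bonded to both O6 and C5. In the product `N#C[C@@H]1[C@H]([CH3:5])[C-:2]=[O+:6]1` the C2-C5 bond breaks, the C2-H2 bond breaks, and the C5-H2 bond forms. C5 thereby becomes a methyl group on the remaining four-membered ring, and C2 is left with two neighbours only, drawn with a negative formal charge beside a positively charged O6. The three reacting atoms C2, C5 and H2 form a ring of three atoms at the transition state. The cyano group stands on the ring carbon on the other side of O6.

The forecaster reasoned that a carbon with only two partners should be costly to make from a closed-shell bicyclic ether. It reasoned that the lone pair of O6 would lend support to C2, and that the opening of the small ring would pay back part of the cost. The forecaster expected the product to lie well above the reactant all the same. The forecaster inferred that the transition state should look like the product. H2 was expected to stand closer to C5 than to C2 at the saddle point. The forecaster argued that the reverse step would need only a small push, so the barrier should lie a little above the reaction energy. The cyano group was expected to matter little.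

Geometry comes before energy. The calculation finds that the path has a single stage. At the start the calculation gives C2-H2 at 1.09 Å at the reactant end of the path and C2-C5 at 1.49 Å. The saddle point shows 1.36 Å for C5-H2 and 1.31 Å for C2-H2 and 1.91 Å for C2-C5 at the transition state, and on the two bonds to hydrogen C2-H2 at the transition state, 1.31 Å, is shorter than C5-H2, 1.36 Å. When the shift is complete the calculation gives C5-H2 at 1.10 Å at the product end of the path.

How far each bond has changed at the saddle point needs a definition: the charges are IAO charges and the bond orders are of Wiberg's kind, in the IAO basis, at B3LYP-D3(BJ)/def2-SVP. By that count C5-H2 has covered 41% of the way to its product bond order at the transition state, C2-H2 has covered 44% of the way to its product bond order, and C2-C5 has covered 46% of the way to its product bond order. Over the set, on average the three forming and breaking bonds stand at 44% of their change in bond order, and the calculation gives a synchronicity of 0.97 at the transition state. For the bond to oxygen the calculation gives O6-C2 with a bond order of 1.09 at the transition state. The carbon that gives up its hydrogen carries a charge of 0.09 e on C2 at the reactant end of the path and a charge of -0.05 e on C2 at the transition state. The migrating hydrogen itself carries a charge of 0.15 e on H2 at the reactant end of the path and a charge of 0.19 e on H2 at the transition state.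

The question of height now arises, and a convention is needed for it: the level is ωB97M-V/def2-TZVP//B3LYP-D3(BJ)/def2-SVP in the gas phase and the energies are given in electronic energy, unless something else is named; a barrier is counted from the minimum at the reactant end of the path. For the climb the calculation gives a barrier of 55.6 kcal/mol in electronic energy above the minimum at the reactant end of the path at ωB97M-V/def2-TZVP//B3LYP-D3(BJ)/def2-SVP in the gas phase. For the whole step it gives a reaction energy of 27.8 kcal/mol in electronic energy between the minima at the two ends of the path at ωB97M-V/def2-TZVP//B3LYP-D3(BJ)/def2-SVP in the gas phase. At this level the barrier lies further above the reaction energy than the forecaster expected.

The guesses can now be taken one at a time. On the forming bond to hydrogen, the blind forecast of 1.30 Å for C5-H2 at the transition state came out 0.06 Å too short, which counts as a hit. On the breaking bond to hydrogen, the forecast of 1.40 Å for C2-H2 came out 0.09 Å too long, which counts as a hit. On the place of the saddle point along the path, the blind forecast that the transition state would be late does not hold: the saddle point is central. On the height, the blind forecast of 58.0 kcal/mol for the barrier in electronic energy above the minimum at the reactant end of the path at ωB97M-V/def2-TZVP//B3LYP-D3(BJ)/def2-SVP in the gas phase came out 2.4 kcal/mol too high.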